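Student: In `CC(C)(O)[N:4]([OH:1])[O:9][CH3:8]>>CC(C)(O)[N+:4]([OH:1])([O-:9])[CH3:8]`, are C8-N4 and C8-O9 the bonds to be made and broken, and what stands at those atoms?

Tutor: The steps of one class all share one pattern of changing bonds between the same elements; in this step a carbon-nitrogen bond forms and a carbon-oxygen bond breaks; the members are steps that start from one molecule, taken from two public data sets and computed anew. The sorting looks at the changing bonds and at which of them share an atom, at nothing beyond in the molecule; the members hold up to 10 non-hydrogen atoms.

The bond to be made is C8-N4, and the bond to be broken is C8-O9. Look at C8 in the reactant: it is a methyl carbon, and its one bond to a non-hydrogen atom is C8-O9. O9 is joined in turn to N4, which gives a methoxy group on nitrogen. N4 is a neutral nitrogen with three single bonds: one to O9, one to the hydroxyl oxygen O1, and one to a carbon that carries two methyl groups and a hydroxyl group of its own. The molecule is an open chain of eight non-hydrogen atoms with no formal charge. Both changing bonds share C8. At the saddle point, three of the four labelled atoms, C8, N4 and O9, form a ring, and O1 lies outside it. In the product the new bond is C8-N4: N4 bears four groups and a formal positive charge, and O9, now bonded to N4 alone, bears a formal negative charge.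

In this class one molecule passes through the saddle point; level, geometries and harmonic frequencies: B3LYP-D3(BJ)/def2-SVP, gas phase; both barriers count from the minimum at the reactant end of the path. No vibration is ever at rest; what all of them keep at absolute zero is the zero-point energy, and its change enters the barrier. This step has an electronic barrier of 72.4 kcal/mol; with zero-point energy it stands at 70.3 kcal/mol: a correction of -2.1 kcal/mol. -1.9 kcal/mol is the median correction over 111 of the class's steps, and -2.2 kcal/mol to -1.4 kcal/mol holds four in five of them; the step told here lies inside that range. An estimate for a further step of the class: its electronic barrier with 1.9 kcal/mol taken off, give or take 0.5 kcal/mol; at least four counted steps in five bear that out. Applied here the rule yields 70.5 kcal/mol, the calculation 70.3 kcal/mol; that leaves 0.2 kcal/mol, which is inside the margin.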